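Which groups sit at the reacting atoms of `CN[C:9](=O)/[C:1]([OH:6])=[CH:2]/O>>[H]/[O+:6]=[C-:1]\[CH:2](O)[C:9](=O)NC`? The reactant is an open-chain alkene with C1 and C2 as its doubly bonded carbons. C1 carries a hydroxyl group through O6, and it also carries C9, the carbonyl carbon of a methylamide group. C2 carries another hydroxyl group and one hydrogen.

This step is classed by the bonds that change in it: a carbon-carbon bond forms, a carbon-carbon bond breaks, a carbon-oxygen single bond becomes a double bond and a carbon-carbon double bond becomes a single bond; the other members are steps that start from one molecule, taken from a public data set and computed anew, that share this pattern. Of a structure only the changing bonds, and which of them have an atom in common, decide on membership; 10 non-hydrogen atoms is the largest member's size.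

Which bonds change between the labelled atoms? C1 and C2 are neighbours, so the amide carbon C9 passes from one atom of the pair to the other. The C9-C1 bond breaks and the C9-C2 bond forms. The C1-C2 double bond drops to a single bond, and C1-O6 rises to a double bond.

What shape do the reacting atoms take at the saddle point? C1, C2 and C9 form a ring of three atoms there, and O6 lies outside it.

What is new in the product? C2 now bears the methylamide group beside its hydroxyl group and its hydrogen. C1 has only two neighbours, C2 and O6, and carries a formal negative charge. O6 bears its hydrogen and a formal positive charge.

The geometries come from B3LYP-D3(BJ)/def2-SVP; the barriers, electronic energies in the gas phase, count from the minimum at the reactant end of the path.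

-0.4 kcal/mol: by so much this step's barrier moves from B3LYP/def2-SVP, 69.5 kcal/mol, to B3LYP-D3(BJ)/def2-SVP, 69.1 kcal/mol. Over 73 steps of the class, computed alike, that change has a median of -0.4 kcal/mol; its middle eight tenths run from -0.9 kcal/mol to +0.3 kcal/mol: this step lies inside that span. The class's median move is small, -0.4 kcal/mol, so it is the allowance that counts; for a next step computed alike expect the barrier at B3LYP-D3(BJ)/def2-SVP within 0.7 kcal/mol of its barrier at B3LYP/def2-SVP plus the class's median: of the steps counted, eight of ten or more bear that out. Two distances for this step: 0.4 kcal/mol between its barriers at B3LYP/def2-SVP and at B3LYP-D3(BJ)/def2-SVP as they stand, 0.0 kcal/mol once the median is added (69.1 kcal/mol): the latter is within the allowance. This step belongs to the 73 steps counted.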